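The groups on and next to the reacting atoms can be read off the reaction as drawn: `N#CC1=CC(=O)[CH:1]=[CH:9]C1=O.C[C:2](=[O:7])[O:6][OH:8]>>N#CC1=CC(=O)[C@H:1]2[C@@H:9](C1=O)[O:8]2.C[C:2]([OH:7])=[O:6]`. As drawn, from left to right, this step is an epoxidation of an alkene by a peracid (the Prilezhaev reaction).

The molecule on the left is a cyano-substituted quinone: a six-membered carbon ring with two carbonyl groups, and two ring carbons between them on either side. Each of these pairs of ring carbons is joined by a double bond. The reacting pair is C1 and C9. Each of the two bears one hydrogen and no other substituent, and each has a carbonyl carbon as its neighbour in the ring. The cyano group stands on the other ring double bond, on the carbon joined to the carbonyl group next to C9. The carbonyl group next to C1 is joined to the ring carbon that bears a hydrogen.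

The partner is peracetic acid. Its C2 carries a methyl group, is doubly bonded to O7 and singly bonded to O6; O6 is joined to O8, and O8 bears H8.

The oxygen that is transferred is O8. C1-O8 forms and C9-O8 forms, while O8-O6 breaks and O8-H8 breaks. H8 is taken up by the carbonyl oxygen of the peracid: H8-O7 forms. C2-O7 drops to a single bond, O6-C2 rises to a double bond, and C1-C9 drops to a single bond.

New on the right is a three-membered epoxide ring of C1, C9 and O8, fused to the six-membered ring, with one hydrogen still on each of the two carbons; the second product is acetic acid.

Barriers from the separated molecules, in electronic energy, in the gas phase, on geometries optimised at B3LYP-D3(BJ)/def2-SVP. From B3LYP-D3(BJ)/def2-SVP to ωB97M-V/def2-TZVP this step's barrier goes from 18.1 kcal/mol to 30.0 kcal/mol: by +11.9 kcal/mol. The 149 steps of its class computed alike show +12.4 kcal/mol in the median for that change, eight of ten between +10.9 kcal/mol and +13.4 kcal/mol: this step lies inside that span. What to allow for on a next step of this class computed alike: 1.5 kcal/mol around the barrier at B3LYP-D3(BJ)/def2-SVP with the class's median added, as in eight of ten or more of these steps. For this step too the sum came within the allowance: 30.5 kcal/mol, 0.5 kcal/mol from its barrier at ωB97M-V/def2-TZVP.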